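Which bond has to be made and which has to be broken in `C[C:4]#[N+:6][CH-:2]/[C:3](C1CCCC1)=[N:7]/C>>C[c:4]1[n:6][cH:2][c:3](C2CCCC2)[n:7]1C`? The step drawn here, read from left to right, is a ring closure of a C-imidoyl nitrile ylide to an imidazole.

C4-N7 is the one bond that has to be made. No bond is gone on the product side, as drawn.

What is the molecule on the left? It is an open chain that runs from C4 through N6, C2 and C3 to N7. C4 is triply bonded to N6, and N6 carries a positive formal charge. C2 carries a negative formal charge. C3 is doubly bonded to N7.

What is the molecule on the right? The imidazole ring of the product has five atoms, and the molecule has no formal charge on any atom. Written with alternating bonds, the ring has a double bond at C4-N6, where the reactant has a triple bond. C3-N7 drops to a single bond. C2-C3 rises to a double bond.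

What sits at the atoms of the ring? C4 bears a methyl group, and N7 bears a methyl group. C3 bears the cyclopentyl group. C2 bears one hydrogen.

Each reaction energy is taken between the reactant and the product, each at its lowest located minimum; the geometries come from B3LYP-D3(BJ)/def2-SVP and stay the same at both levels; all energies are electronic energies in the gas phase. This step's reaction energy is -67.9 kcal/mol at M06-2X/def2-TZVP and -69.3 kcal/mol at ωB97M-V/def2-TZVP: the reaction energy shifts by -1.4 kcal/mol. Over 43 counted steps of this class, the shift has a median of -1.8 kcal/mol, eight of ten from -2.5 kcal/mol to -1.3 kcal/mol; this step, one of those counted, lies inside that span. Given a further step of the class, its reaction energy at M06-2X/def2-TZVP less 1.8 kcal/mol stands for the one at ωB97M-V/def2-TZVP; 0.7 kcal/mol is the margin (how far that span reaches from its median); it is the shift's spread that the margin measures: how near either level comes to the true value is another matter. Worked on this step, -67.9 kcal/mol less 1.8 kcal/mol makes -69.7 kcal/mol; the calculation at ωB97M-V/def2-TZVP has -69.3 kcal/mol; the difference, 0.4 kcal/mol, is inside the margin.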